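`c1ccc([C:5]2=[N:4][C@H:2](C3CC3)[CH2:9]2)cc1>>c1ccc([C:5](/[N:4]=[CH:2]\C2CC2)=[CH2:9])cc1`

`c1ccc([C:5]2=[N:4][C@H:2](c3ccccc3)[CH2:9]2)cc1>>c1ccc([C:5](/[N:4]=[CH:2]\c2ccccc2)=[CH2:9])cc1`

Each of the two reactions drawn here, read from left to right, is a four-electron ring opening of a 1-azetine.

The cyclopropyl member and the phenyl member share one skeleton: a four-membered ring of three carbons and one nitrogen, with a carbon-nitrogen double bond inside the ring. Going round that ring, C5 carries a phenyl group and is double-bonded to N4. N4 is singly bonded to C2, C2 is bonded to the methylene carbon C9, and C9 is bonded to C5. The phenyl group on C5 stands in both members and passes through the reaction untouched.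

The one bond that breaks is C9-C2, and no bond forms between atoms that were apart. In the same step, C9-C5 rises to a double bond, N4-C2 rises to a double bond, and C5-N4 drops to a single bond.

The one group that is changed is the group on C2: a cyclopropyl group in the cyclopropyl member, a phenyl group in the phenyl member. It stands directly on a reacting atom, the ring carbon that gives up its bond to C9. C2 also carries one hydrogen.

Each product is an open chain running C9, C5, N4, C2. C9 is now a terminal methylene end, C5 still bears its phenyl group, and C2 still bears the changed group and its hydrogen.

The geometries come from B3LYP-D3(BJ)/def2-SVP for both levels; both members' barriers are counted from the reactant at its lowest located minimum; a gap is called only where it is larger than 1.0 kcal/mol; all barriers here are electronic energies in the gas phase.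

The cyclopropyl member comes to a barrier of 36.6 kcal/mol at B3LYP-D3(BJ)/def2-SVP, the phenyl member to one of 34.9 kcal/mol, a gap of 1.7 kcal/mol with the phenyl member as the lower.

At B3LYP-D3(BJ)/def2-TZVP the barrier is 35.4 kcal/mol for the cyclopropyl member and 33.7 kcal/mol for the phenyl member: the phenyl member has the lower barrier, by 1.7 kcal/mol.

Between B3LYP-D3(BJ)/def2-SVP and B3LYP-D3(BJ)/def2-TZVP the two barriers move by -1.2 kcal/mol (the cyclopropyl member) and -1.2 kcal/mol (the phenyl member); the gap, the phenyl member's barrier less the cyclopropyl member's, stays at -1.7 kcal/mol: unchanged to the tenth.

Over 399 counted pairs, made of 336 reactions of this class, barriers move by 1.3 kcal/mol in the median, gaps by 0.3 kcal/mol, each taken without its sign; in eight of ten pairs the gap moves by 1.0 kcal/mol at most; where the gap is called at B3LYP-D3(BJ)/def2-SVP, in 266 pairs, the order holds at B3LYP-D3(BJ)/def2-TZVP in 243, turns in none and is too close to call in 23; this pair is one of those counted.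

For a further pair of this class, take the gap at B3LYP-D3(BJ)/def2-SVP as the estimate of the gap at B3LYP-D3(BJ)/def2-TZVP, usually to within 1.0 kcal/mol; the barriers themselves move at least twice as far: 1.3 kcal/mol in the median against 0.3 kcal/mol; the 1.0 kcal/mol comes from the spread of the gaps' moves and says nothing of the error of either level.

The gap of this pair moves by 0.0 kcal/mol, which lies within the 1.0 kcal/mol that covers eight cases of ten; and the order stands: the lower barrier is the phenyl member's at B3LYP-D3(BJ)/def2-SVP and at B3LYP-D3(BJ)/def2-TZVP.

How often such an estimate holds was counted on some computed cases of the class; for further cases it may hold less often.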